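The 4-methylphenyl member is drawn as `Cc1ccc([C:6]([O:9][CH2:7][CH:8]=[CH2:4])=[CH2:3])cc1>>Cc1ccc([C:6](=[O:9])[CH2:3][CH2:4][CH:8]=[CH2:7])cc1`, and the formyl member as `O=C[C:6]([O:9][CH2:7][CH:8]=[CH2:4])=[CH2:3]>>O=C[C:6](=[O:9])[CH2:3][CH2:4][CH:8]=[CH2:7]`. The two differ only in the group on C6, the carbon that carries O9 and the methylene end C3. The 4-methylphenyl group is attached to C6 through a ring carbon, and the formyl group through its carbonyl carbon.

Which bonds change in the drawings? In each member C3-C4 forms and O9-C7 breaks. C3-C6 drops to a single bond and C6-O9 rises to a double bond. C8-C4 drops to a single bond and C7-C8 rises to a double bond. C6 keeps all its neighbours and stands next to C3 and O9, the atoms at which the forming and the breaking bond sit. At the transition state the reacting atoms form a ring of six atoms, a boat in both members.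

What should the change do to the barrier? The forecaster reasoned that O9 with C6 and C3 would carry a partial negative charge at the transition state. It reasoned that a group on C6 able to pull electron density out of that fragment should stabilize the transition state. The formyl group was mistakenly expected to soak up that charge directly, though resonance places such a charge on O9 and C3 and cannot carry it into a group on the middle carbon, C6. The 4-methylphenyl group was expected to act at best as a weak acceptor. The forecaster assumed that the effects of the two groups in the reactant would roughly cancel. The forecaster expected the formyl member to have the lower barrier, and it guessed the size of the gap.

Barriers are counted from the reactant at its lowest located minimum; unless something else is named they are given in electronic energy, in the gas phase, at ωB97M-V/def2-TZVP//B3LYP-D3(BJ)/def2-SVP. As to the order of the two members, the blind forecast that the formyl member would have the lower barrier does not hold: the barrier in electronic energy above the reactant at its lowest located minimum at ωB97M-V/def2-TZVP//B3LYP-D3(BJ)/def2-SVP in the gas phase for the formyl member, 35.9 kcal/mol, is higher than that for the 4-methylphenyl member, 34.2 kcal/mol. The blind forecast of 2.5 kcal/mol for the gap by which the formyl member would lie below the other, both barriers taken in electronic energy above the reactant at its lowest located minimum at ωB97M-V/def2-TZVP//B3LYP-D3(BJ)/def2-SVP in the gas phase, came out 4.2 kcal/mol too large. In the calculation, the barrier in electronic energy above the reactant at its lowest located minimum at ωB97M-V/def2-TZVP//B3LYP-D3(BJ)/def2-SVP in the gas phase of the formyl member lies 1.7 kcal/mol above that of the 4-methylphenyl member.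

What do the two transition states look like? The bond orders are of Wiberg's kind, in the IAO basis, at B3LYP-D3(BJ)/def2-SVP. The group stands beside O9 and C3, and the two bonds to ask about are O9-C7 and C3-C4. O9-C7 is further along than C3-C4 at the transition state of the 4-methylphenyl member, and at the transition state of the formyl member, C3-C4 is less advanced than O9-C7. Set side by side, the two members are about the same in the mean share of their change in bond order that the two forming and breaking bonds have made, the share of its change in bond order that C3-C4 has made, the share of its change in bond order that O9-C7 has made and the synchronicity, all at the transition state.

Where on the path does the saddle point stand? The transition state is central in both members.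

Where does each step end? The reaction energy in electronic energy between the separate, relaxed molecules of the two sides at ωB97M-V/def2-TZVP//B3LYP-D3(BJ)/def2-SVP in the gas phase for the 4-methylphenyl member, -21.3 kcal/mol, is lower than that for the formyl member, -16.0 kcal/mol.

The barriers can also be set side by side at the level used for the geometries. The barrier in electronic energy above the reactant at its lowest located minimum at B3LYP-D3(BJ)/def2-SVP in the gas phase for the formyl member, 30.6 kcal/mol, is higher than that for the 4-methylphenyl member, 28.6 kcal/mol.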